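As drawn, the substituents lie on one reacting carbon of each molecule. The diene `C1CC1[C:8]([CH:5]=[CH2:3])=[CH2:6]` is a chain of four carbons with two conjugated double bonds, C3 and C6 being its unsubstituted methylene ends. C5, an inner carbon, carries one hydrogen. C8, the other inner carbon, carries a cyclopropyl ring, attached through one ring carbon, and C6 stands directly on C8. The second molecule, `O=C[C:7](Cl)=[CH2:4]`, is an aldehyde with a terminal alkene. Its methylene end is C4, and C7 carries a chlorine atom and the formyl group, so C7 has no hydrogen. The carbon-oxygen double bond of that formyl group, the carbon-chlorine bond and the three-membered ring appear nowhere among the bonds that change.

Two bonds form between the molecules. C3-C4 forms between the methylene end next to C5 and the methylene end of the alkene. C6-C7 forms between the methylene end on C8 and the carbon bearing the chlorine atom and the formyl group. In the same step, C5-C8 rises to a double bond, C3-C5 drops to a single bond, C8-C6 drops to a single bond, and C4-C7 drops to a single bond. No bond breaks outright. At the transition state the reacting atoms form a ring of six atoms, on an endo path with the diene s-cis.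

The product `O=C[C@:7]1(Cl)[CH2:6][C:8](C2CC2)=[CH:5][CH2:3][CH2:4]1` is a cyclohexene whose ring runs from C7 through C6, C8, C5, C3 and C4 back to C7. C7 is now a stereocentre in the ring, and it keeps both the chlorine atom and the formyl group. The cyclopropyl ring stays on C8, one of the two alkene carbons of the new ring, and C5 is the other. C6 is a methylene that stands between the two substituted ring carbons, C7 and C8. C3 and C4 are neighbouring methylenes on the opposite side of the ring.

A card of this reaction's class is counted over 43 reactions that we have computed ourselves, each with a path that joins its two ends; each is, as drawn, a Diels-Alder reaction; all of them are computed here along the path that puts the dienophile's carbonyl, cyano or nitro group endo (under the diene, towards its two inner carbons) and places the carbon that bears it 1,3 to the diene's substituted carbon on the new ring, and pair a 2-substituted open-chain diene with a 1,1-disubstituted alkene. A barrier counts from the separated molecules; all energies are electronic, at ωB97M-V/def2-TZVP//B3LYP-D3(BJ)/def2-SVP in the gas phase. The card's barriers have a median of 16.9 kcal/mol; eight of ten lie between 14.4 kcal/mol and 19.2 kcal/mol. As an estimate for a member left out, the median of the others has a mean absolute error of 1.6 kcal/mol; for 63% of the members it lies within two kcal/mol. Left out in its turn, this reaction is given 17.0 kcal/mol. The barrier from the calculation itself is 14.8 kcal/mol. That lies inside the span of the card's middle eight tenths. The estimate came out 2.2 kcal/mol too high, a miss larger than the card's mean error of 1.6 kcal/mol. At the saddle point, for C3-C4 the card's middle eight tenths run from 1.98 Å to 2.11 Å, the card's estimate is 2.04 Å, the calculated length 2.03 Å; for C6-C7 the card's middle eight tenths run from 2.44 Å to 2.68 Å, the card's estimate is 2.54 Å, the calculated length 2.64 Å. Judged by how far the bond changes have come, the transition state is early.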